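`[Pd+:2](<-[P:4](C1CCCCC1)(C1CCCCC1)C1CCCCC1)(<-[OH:5][B-:1](O)([c:6]1ccc(cc1)F)O)[c:3]1ccc(CN2CC(=O)N(C/C2=N\C#N)C)cn1`

Start with the groups next to the metal: Pd2 holds a pyridine ring through C3, the phosphorus atom P4 and the oxygen O5, and O5 leads on to boron.

`[Pd+:2](<-[P:4](C1CCCCC1)(C1CCCCC1)C1CCCCC1)(<-[OH:5][B-:1](O)([c:6]1ccc(cc1)F)O)[c:3]1ccc(CN2CC(=O)N(C/C2=N\C#N)C)cn1>>[Pd:2](<-[OH:5][B:1](O)O)([c:6]1ccc(cc1)F)([c:3]1ncc(CN2CC(N(C)C/C2=N\C#N)=O)cc1)<-[P:4](C1CCCCC1)(C1CCCCC1)C1CCCCC1`

P4 belongs to tricyclohexylphosphine. On B1 you read O5, two further hydroxy groups and a fluorophenyl ring attached through C6. What happens here? The step is an aryl transfer from boron to palladium (a transmetalation). C6 leaves B1 for Pd2. Does that ring touch the metal before the step begins? The drawing leaves it out, but C6 bridges B1 and Pd2 from the start. Both geometries and energies are those of a neural network potential, OrbMol v2. Before you see its numbers, follow a forecast made from the drawing alone.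

The forecaster, who saw no numbers, took palladium for a cationic, three-coordinate centre whose vacant site was already partly filled by the ipso carbon C6, lying opposite the phosphine, while O5 sat opposite the strongly donating pyridyl carbon C3 and held on by a long, weak bond that was expected to survive. The forecaster then pictured an internal electrophilic attack of palladium on the ipso carbon, running through a four-membered ring of Pd2, O5, B1 and C6. The borate looked electron rich and fluorine seemed only a mild brake on the aryl ring, which suggested that C6 would migrate readily while B1 flattened towards a neutral boron compound still held through O5. With a contact already in place, little reorganisation seemed necessary, and the forecaster placed the cost mainly in ring strain and in forcing C6 opposite the phosphine. Charge separation collapsing along the path also seemed to help in the gas phase, with nothing around to stabilise the zwitterion, and together these reasons pointed to a modest barrier. At the saddle point the forecaster pictured the bond to C6 as nearly formed but stretched by the phosphine opposite it, and the bond from C6 to B1 as only partly broken, the saddle being fairly early on the boron side.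

Now turn to the calculation. The potential stands in for ωB97M-V/def2-TZVPD. What happens at the metal? Pd2-C6 is 2.36 Å at the start, 2.18 Å at the saddle and 2.06 Å at the end. And at boron? C6-B1 is 1.66 Å at the start and 2.04 Å in the transition structure. B1-O5 moves from 1.54 Å at the start to 1.46 Å in the transition structure and to 1.39 Å at the end. Keep your eye on the oxygen link as well. Pd2-O5 moves from 2.15 Å at the start to 2.18 Å at the transition state. How is the metal arranged? Around Pd2, C6 faces P4 and O5 faces C3 in the transition state. At the transition state the angle P4-Pd2-C6 is 178°, at the end 172°. Pd2-P4 reads 2.33 Å in the transition state, against 2.29 Å at the start and 2.39 Å at the end. Keep the frame of the work in view. Only this step of the coupling was computed, starting from the bound boronate. What about the energy? Barriers start from the first minimum, in gas-phase electronic energy. The aryl group crosses a barrier of 12.0 kcal/mol. A single starting conformer lies behind the barrier. And the balance of the whole step? The end minus the start comes to 0.6 kcal/mol, and the two count as level.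

How did the forecast fare? For the barrier the guess, 12.0 kcal/mol, equals what was computed. The guess of 2.20 Å for the forming bond at the transition state turned out 0.02 Å too long. The guess for the breaking bond at the saddle point, 1.85 Å, lay 0.19 Å too short.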